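The hydrogen member: `[CH:4]#[N+:5][O-:9].CC[C:2]#[C:3]C>>CC[c:2]1[o:9][n:5][cH:4][c:3]1C`. The cyclopropyl member: `C1CC1[C:4]#[N+:5][O-:9].CC[C:2]#[C:3]C>>CC[c:2]1[o:9][n:5][c:4](C2CC2)[c:3]1C`. The two reactions shown share their class: either one, taken from left to right as drawn, is a 1,3-dipolar cycloaddition of a nitrile oxide to an alkyne. Both members have the same alkyne on the left-hand side: its triple bond joins C2, which carries an ethyl group, and C3, which carries a methyl group. The second molecule on that side is the nitrile oxide, in which C4 is triply bonded to N5 and N5 singly to O9, with a formal positive charge on N5 and a formal negative charge on O9. The right-hand side of each member is one molecule, with a five-membered ring of C2, C3, C4, N5 and O9. Two bonds are new in it, C4-C3 and O9-C2, and they close the ring. No pair of atoms bonded on the left-hand side is parted on the right-hand side. C4-N5 and C3-C2 are triple on the left-hand side and double on the right-hand side, in a drawing of the ring with alternating bonds, and the two formal charges are absent from the product. The one group that is changed is the substituent on C4: a hydrogen atom in the hydrogen member, a cyclopropyl group in the cyclopropyl member. On each side it sits directly on C4, an atom whose bonds change; on the right-hand side C4 is a ring atom between N5 and C3. What is compared throughout is the reaction energy at B3LYP-D3(BJ)/def2-SVP in the gas phase; a difference of 1.0 kcal/mol or less is too close to call; above that, the lower reaction energy is the more negative or less positive one; the four numbers rest on the structures optimised at B3LYP-D3(BJ)/def2-SVP, on which the harmonic frequencies are computed at the same level; for both members the reaction energy is taken between the separate, relaxed molecules of the two sides, right-hand side less left-hand side; a molecule's zero-point-corrected energy takes in, beside the electronic energy, the energy that its harmonic vibrations keep at absolute zero. For the reaction energy in electronic energy the calculation returns -80.2 kcal/mol for the hydrogen member and -80.2 kcal/mol for the cyclopropyl member; the two are the same to the tenth: too close to call. The reaction energies in the zero-point-corrected energy are -74.5 kcal/mol (the hydrogen member) and -75.6 kcal/mol (the cyclopropyl member); the cyclopropyl member's reaction energy is the lower of the two, by 1.1 kcal/mol. On paper, the cyclopropyl member's reaction forwards and the hydrogen member's backwards add up to an exchange, whose energy is the cyclopropyl member's reaction energy less the hydrogen member's. The shifts from electronic energy to the zero-point-corrected energy are +5.7 kcal/mol (the hydrogen member) and +4.6 kcal/mol (the cyclopropyl member): the difference goes from 0.0 kcal/mol to -1.1 kcal/mol, a change of 1.1 kcal/mol. For this class the count runs over 101 pairs, which draw on 82 reactions: by size, reaction energies shift by 5.0 kcal/mol in the median and differences change by 0.2 kcal/mol; eight in ten differences change by no more than 0.4 kcal/mol; 61 pairs can be ranked in electronic energy, and in the zero-point-corrected energy the ranking is unchanged in 58, reversed in none and lost, as too close, in 3; this pair is one of the pairs counted for the class. Given a further pair from this class, the difference in electronic energy serves as the estimate in the zero-point-corrected energy, to within 0.4 kcal/mol eight times out of ten; in 58 of the 61 ranked pairs the lower member stays the same; for a single reaction energy the median shift is 5.0 kcal/mol: at least twice a difference's 0.2 kcal/mol; whether the harmonic treatment is right in itself, these counts do not say. For this pair the rule is off by 1.1 kcal/mol, a miss outside the 0.4 kcal/mol that covers eight pairs in ten; in electronic energy no lower member can be named, while in the zero-point-corrected energy the cyclopropyl member lies lower.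

How often such an estimate holds was counted on some computed cases of the class; for further cases it may hold less often.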